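`C=[C:1](N)[C:5](=[O:6])/[C:4](O)=[C:7](\C)O`

Let us put the bonds on the board. C7-C1 forms, and C5-C1 breaks. That is the whole of what is made and lost between `C=[C:1](N)[C:5](=[O:6])/[C:4](O)=[C:7](\C)O` and `C=[C:1](N)[C:7](C)(O)[C:4](O)=[C:5]=[O:6]`. The carbon C1, which carries the amino group and the terminal methylene, leaves the carbonyl carbon C5 and ends up on C7, the carbon that bears the methyl and a hydroxyl group.

Now we follow what the drawing does around these two events. C4-C7 drops to a single bond. C4-C5 rises to a double bond. In the drawing of the product, two double bonds meet at the carbon that was the carbonyl carbon. At the saddle point, four of the five labelled atoms form a ring, and one bond that changes only in its computed order, C5-O6, lies outside that ring.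

We need a convention before we write any energy: what follows is electronic energy at B3LYP-D3(BJ)/def2-SVP in the gas phase wherever nothing else is named, with each barrier counted from the minimum at the reactant end of the path. The saddle point and the minima on both sides were optimised there, and the other levels are single points on those structures.

What do we want to know? How high is the climb for moving C1 across from C5 to C7? And what does each of the levels say for this one saddle point?

We take the barriers in turn, and with the saddle point and the minima on both sides kept as optimised at B3LYP-D3(BJ)/def2-SVP, the barrier in electronic energy above the minimum at the reactant end of the path in the gas phase comes to 73.3 kcal/mol at B3LYP-D3(BJ)/def2-SVP, 74.1 kcal/mol at B3LYP/def2-SVP and 74.5 kcal/mol at ωB97M-V/def2-TZVP.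

Then the energy between the two ends. At the level of the optimisation we have a reaction energy in electronic energy between the minima at the two ends of the path at B3LYP-D3(BJ)/def2-SVP in the gas phase that comes to 32.4 kcal/mol. Leaving the dispersion term out, the computed result is a reaction energy in electronic energy between the minima at the two ends of the path at B3LYP/def2-SVP//B3LYP-D3(BJ)/def2-SVP in the gas phase that comes to 33.4 kcal/mol. The third level yields a reaction energy in electronic energy between the minima at the two ends of the path at ωB97M-V/def2-TZVP//B3LYP-D3(BJ)/def2-SVP in the gas phase that comes to 27.2 kcal/mol.

Now the shifts of the barrier against the level of the optimisation. As for the dispersion term, at B3LYP-D3(BJ)/def2-SVP, in electronic energy, the D3(BJ) dispersion term moves the barrier, counted from the minimum at the reactant end of the path, by 0.8 kcal/mol, which counts as about the same. As for the third level, in electronic energy in the gas phase, the change from B3LYP-D3(BJ)/def2-SVP to ωB97M-V/def2-TZVP//B3LYP-D3(BJ)/def2-SVP raises the barrier, counted from the minimum at the reactant end of the path, by 1.2 kcal/mol.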